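`COC(=O)[C:1]1=[C:7](C)[CH2:6][S@:5](=O)[O:8][CH2:4]1>>COC(=O)[C:1]([C:7](C)=[CH2:6])=[CH2:4].O=[S:5]=[O:8]`

`CC(C)(C)[C:1]1=[C:7](C)[CH2:6][S@@:5](=O)[O:8][CH2:4]1>>CC(C)(C)[C:1]([C:7](C)=[CH2:6])=[CH2:4].O=[S:5]=[O:8]`

The two reactions shown share their class: either one, taken from left to right as drawn, is a retro-hetero-Diels-Alder loss of sulfur dioxide from a sultine to a diene.

The single change between the two structures is the group on C1: a methoxycarbonyl group in the methoxycarbonyl member, a tert-butyl group in the tert-butyl member. The left-hand side of each reaction holds one molecule, a six-membered ring of C1, C7, C6, S5, O8 and C4, with a double bond between C1 and C7. The right-hand side holds two molecules: sulfur dioxide, which contains S5 and O8, and an open-chain diene with the carbon sequence C4, C1, C7, C6. The same bonds change in both members. C6-S5 and C4-O8 break, and the ring is gone. C6-C7 rises to a double bond, as do C1-C4 and O8-S5. C7-C1 drops to a single bond. On the left-hand side, the changed group sits on C1, a ring atom next to C4. On the right-hand side, it sits on the same atom, an inner carbon of the diene bonded to C4 and C7. C1 is itself an atom whose bonds change, and it stands next to C4, one end of a bond that breaks.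

A reaction energy is, for both members, the difference between the separate, relaxed molecules of the two sides, left-hand side subtracted from right-hand side; neither the level nor the medium changes: each number is a reaction energy at B3LYP-D3(BJ)/def2-SVP in the gas phase; lower means further towards the negative; at 1.0 kcal/mol or less apart, two reaction energies are too close to call; the four numbers rest on the structures optimised at B3LYP-D3(BJ)/def2-SVP, on which the harmonic frequencies are computed at the same level; each free energy is that of ideal gases at 1 atm and 298.15 K; where one molecule becomes two, vibration is traded for the free motion of a further molecule, and the entropy so gained puts the reaction energy in free energy below the electronic one. The reaction energies in electronic energy are 16.9 kcal/mol (the methoxycarbonyl member) and 14.6 kcal/mol (the tert-butyl member); the two differ by 2.3 kcal/mol, with the tert-butyl member the lower. The methoxycarbonyl member has a reaction energy of 1.3 kcal/mol in free energy, the tert-butyl member one of -2.4 kcal/mol; the two differ by 3.7 kcal/mol, with the tert-butyl member the lower. Subtracting the methoxycarbonyl member's reaction energy from the tert-butyl member's gives the energy of a formal exchange: the tert-butyl member's reaction forwards, the methoxycarbonyl member's backwards. Between electronic energy and free energy the shifts in reaction energy are -15.6 kcal/mol for the methoxycarbonyl member, -17.0 kcal/mol for the tert-butyl member: the difference goes from -2.3 kcal/mol to -3.7 kcal/mol, a change of 1.4 kcal/mol. The count for this class covers 306 pairs built from 266 reactions: by size, reaction energies shift by 16.2 kcal/mol in the median and differences change by 0.4 kcal/mol; eight in ten differences change by no more than 0.7 kcal/mol; for the 159 pairs that can be ranked in electronic energy, the ranking in free energy is the same in 138, reversed in none and too close to call in 21; the pairs counted for the class include this pair. In the case of one more pair from this class, take the difference in free energy to be its value in electronic energy: within 0.7 kcal/mol of that value eight times out of ten; the lower member stays the lower in 138 of 159 pairs that can be ranked; a difference changes by 0.4 kcal/mol in the median, a reaction energy on its own shifts by 16.2 kcal/mol: at least twice as much; the counts compare one setting with the other and give no verdict on the harmonic treatment. Carried over unchanged, this pair's difference would be off by 1.4 kcal/mol, outside the 0.7 kcal/mol allowed; the ranking is the same both times: the tert-butyl member lies lower in electronic energy and in free energy.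

How often such an estimate holds was counted on some computed cases of the class; for further cases it may hold less often.

Oxidised sulfur needs a larger basis than def2-SVP. On the same geometries the more reliable ωB97M-V/def2-TZVP gives electronic reaction energies of +10.6 kcal/mol for the methoxycarbonyl member and +7.2 kcal/mol for the tert-butyl member. In free energy that makes -5.0 kcal/mol for the methoxycarbonyl member, which is downhill, not uphill.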